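`CO[C:5]([CH:9]=[CH2:6])=[CH2:3].CO/[CH:1]=[CH:7]/C=O`

A methoxy group sits on C5 of the diene, and C5 is bonded to both C3 and C9. On the other partner, C1 bears a methoxy group and its neighbour C7 bears a formyl group. The step as drawn is `CO[C:5]([CH:9]=[CH2:6])=[CH2:3].CO/[CH:1]=[CH:7]/C=O>>CO[C:5]1=[CH:9][CH2:6][C@H:1](OC)[C@@H:7](C=O)[CH2:3]1`. The step drawn here, read from left to right, is a Diels-Alder reaction. Two new bonds form, C6-C1 and C3-C7, and a six-membered ring closes. C9-C5 rises to a double bond, while C6-C9, C5-C3 and C1-C7 each drop to a single bond. The transition state on this path is the exo one, with the formyl group as reference.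

From these structures the forecaster reasoned that the methoxy group on C5 would make C3 the more nucleophilic end of the diene. It expected C1 to be the preferred site of attack on the alkene. The forecaster judged the bond from C3 to C7 to be an electronic mismatch. That mismatch and the damping effect of the alkene's own methoxy group should raise the barrier above that of a plain electron-poor dienophile. For the overall energy the forecaster reasoned that trading two pi bonds for two sigma bonds would release energy. It expected part of that to be given back with the loss of the push-pull conjugation of the alkene.

For what follows, here the level is ωB97M-V/def2-TZVP//B3LYP-D3(BJ)/def2-SVP in the gas phase, energies are told in electronic energy and a barrier is measured from the separated molecules, save where something else is named. The calculation finds a 27.1 kcal/mol barrier above the separated molecules, in electronic energy at ωB97M-V/def2-TZVP//B3LYP-D3(BJ)/def2-SVP in the gas phase. The blind forecast of 22.0 kcal/mol for the barrier in electronic energy above the separated molecules at ωB97M-V/def2-TZVP//B3LYP-D3(BJ)/def2-SVP in the gas phase lies 5.1 kcal/mol under the calculated value. Zero-point energy comes in with a 28.5 kcal/mol barrier above the separated molecules, in electronic energy with zero-point energy at ωB97M-V/def2-TZVP//B3LYP-D3(BJ)/def2-SVP in the gas phase. Enthalpy then brings a 27.7 kcal/mol barrier above the separated molecules, in enthalpy at ωB97M-V/def2-TZVP//B3LYP-D3(BJ)/def2-SVP in the gas phase. The quantity that enters the rate constant of a step comes next. For this step there is a 41.9 kcal/mol barrier above the separated molecules, in free energy (harmonic, 1 atm) at ωB97M-V/def2-TZVP//B3LYP-D3(BJ)/def2-SVP in the gas phase. The low modes after Grimme yield a 42.4 kcal/mol barrier above the separated molecules, in free energy (low modes after Grimme, 1 atm) at ωB97M-V/def2-TZVP//B3LYP-D3(BJ)/def2-SVP in the gas phase. The molar standard state brings a 40.1 kcal/mol barrier above the separated molecules, in free energy (harmonic, 1 M) at ωB97M-V/def2-TZVP//B3LYP-D3(BJ)/def2-SVP in the gas phase, beside a 40.5 kcal/mol barrier above the separated molecules, in free energy (low modes after Grimme, 1 M) at ωB97M-V/def2-TZVP//B3LYP-D3(BJ)/def2-SVP in the gas phase for the low modes after Grimme.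

The count can also start from the complex of the two partners, the minimum at the reactant end of the path. From there the climb comes out as a 29.7 kcal/mol barrier above the complex of the two partners, in electronic energy at ωB97M-V/def2-TZVP//B3LYP-D3(BJ)/def2-SVP in the gas phase. The same saddle point and the same zero also carry a 32.8 kcal/mol barrier above the complex of the two partners, in free energy (harmonic, 1 M) at ωB97M-V/def2-TZVP//B3LYP-D3(BJ)/def2-SVP in the gas phase.

The path ends in the ring product `COC1=CC[C@H](OC)[C@@H](C=O)C1`. The step has a -38.1 kcal/mol reaction energy between the separate, relaxed molecules of the two sides, in electronic energy at ωB97M-V/def2-TZVP//B3LYP-D3(BJ)/def2-SVP in the gas phase. The blind forecast of -36.0 kcal/mol for the reaction energy in electronic energy between the separate, relaxed molecules of the two sides at ωB97M-V/def2-TZVP//B3LYP-D3(BJ)/def2-SVP in the gas phase lies 2.1 kcal/mol over the calculated value. The path has a -24.0 kcal/mol reaction energy between the minima at the two ends of the path, in electronic energy at ωB97M-V/def2-TZVP//B3LYP-D3(BJ)/def2-SVP in the gas phase. It also carries a -19.2 kcal/mol reaction energy between the minima at the two ends of the path, in electronic energy at B3LYP-D3(BJ)/def2-SVP in the gas phase.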